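`N#CC[C@@H:7]1[C:8](=O)[CH:5]=[C:4]1Cl`

The reactant is built on a four-membered ring. Around it run C7, C8, C5 and C4, in that order, and C4 closes back onto C7. C8 carries the carbonyl oxygen. C5 carries a hydrogen and is joined to C4 by the ring's double bond. C4 carries the chlorine. C7 carries a hydrogen and the cyanomethyl group, whose cyano group is joined to the ring through a methylene carbon.

The step as drawn is `N#CC[C@@H:7]1[C:8](=O)[CH:5]=[C:4]1Cl>>N#CC/[CH:7]=[C:4](/Cl)[CH:5]=[C:8]=O`. The step drawn here, read from left to right, is an electrocyclic ring opening of a cyclobutenone to a vinylketene.

Set the two sides next to each other. C8-C7 breaks, and the ring is gone. C8-C5 rises to a double bond, C4-C7 rises to a double bond, and C5-C4 drops to a single bond. C8 keeps its oxygen and now bears two double bonds, one to oxygen and one to C5. The chlorine stays on C4, and the cyanomethyl group stays on C7.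

What is open can be put as questions. How long is the breaking bond along the path? Where does the transition state lie, and how high does it stand? In how many stages do the bonds change? How do the two ends of the path compare in energy?

Energies are given in electronic energy at B3LYP-D3(BJ)/def2-SVP in the gas phase, unless something else is named, and a barrier is counted from the minimum at the reactant end of the path. By bond order is meant the Wiberg bond order in the IAO basis, by charge the IAO charge.

The atoms to watch are C8 and C7, the two ends of the bond that breaks. 28% into the stretch of the path in which the bonds change, the electronic energy at B3LYP-D3(BJ)/def2-SVP in the gas phase stands at 20.2 kcal/mol above the minimum at the reactant end of the path; C8-C7 is 1.89 Å long (bond order 0.66).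

Where, then, is the top of the path? The transition state comes at 54% of the stretch of the path in which the bonds change. Judged by how far the bond changes have come, the transition state is central.

And where on this stretch does the breaking bond reach its midpoint? C8-C7 is half changed at 46% of the stretch of the path in which the bonds change. The same two atoms can be looked at once more, close to the top. 52% into the stretch of the path in which the bonds change, the electronic energy at B3LYP-D3(BJ)/def2-SVP in the gas phase stands at 26.3 kcal/mol above the minimum at the reactant end of the path; C8-C7 is 2.13 Å long (bond order 0.41).

Now the height of the top. The climb to the transition state comes out as a barrier of 26.4 kcal/mol in electronic energy above the minimum at the reactant end of the path at B3LYP-D3(BJ)/def2-SVP in the gas phase. A second calculation gives a barrier of 29.3 kcal/mol in electronic energy above the minimum at the reactant end of the path at ωB97M-V/def2-TZVP//B3LYP-D3(BJ)/def2-SVP in the gas phase.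

How many stages does the stretch hold? Along the path the bonds change in one stage.

Beyond the transition state, the atoms to watch stay C8 and C7. 98% into the stretch of the path in which the bonds change, the electronic energy at B3LYP-D3(BJ)/def2-SVP in the gas phase stands at 15.3 kcal/mol above the minimum at the reactant end of the path; C8-C7 is 2.57 Å long (bond order 0.10).

The point at 98% of that stretch is not the path's end: its energy stands 15.5 kcal/mol above the minimum at the product end of the path. The step has a -0.2 kcal/mol reaction energy in electronic energy between the minima at the two ends of the path at B3LYP-D3(BJ)/def2-SVP in the gas phase.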